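`CS[C:6]([O:4][CH2:2][C:1](c1ccccn1)=[CH2:5])=[S:7]>>CS[C:6](=[O:4])[S:7][CH2:5][C:1](c1ccccn1)=[CH2:2]`

`COC[C:1](=[CH2:5])[CH2:2][O:4][C:6](SC)=[S:7]>>COC[C:1]([CH2:5][S:7][C:6](SC)=[O:4])=[CH2:2]`

The two reactions drawn here belong to one class: read from left to right, each is a [3,3] rearrangement of an O-allylic thiono compound to the S-allylic thiolo compound, drawn as one step.

Same in both: a methylsulfanyl group on C6, with C6 also carrying the thione sulfur S7 and the oxygen O4, and O4 joined through the methylene C2 to C1, which ends in the terminal alkene methylene C5. Both reactants are dithiocarbonates with an allylic chain on O4. The reacting atoms C2, C1, C5, S7, C6 and O4 form a ring of six atoms. In the one step as drawn, S7-C5 forms and O4-C2 breaks. C6-O4 rises to a double bond and S7-C6 drops to a single bond; C2-C1 rises to a double bond and C1-C5 drops to a single bond.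

The one changed group sits on C1: a 2-pyridyl ring in the 2-pyridyl member, a methoxymethyl group in the methoxymethyl member. C1 itself makes and breaks no bond outright, but it is next to both C2 and C5, the carbons that do. The products: C6 is a carbonyl carbon bearing the methylsulfanyl group and S7, S7 is tied through C5 to C1, and C2 is now the terminal alkene methylene.

A barrier means, for both members, the height above the reactant at its lowest located minimum; one set of geometries, from B3LYP-D3(BJ)/def2-SVP, serves both levels; all barriers here are electronic energies in the gas phase; at 1.0 kcal/mol or less a gap counts as too close to call. The members are compared by their chair transition states, and the boat ones are left out. The 2-pyridyl member's barrier stands at 29.6 kcal/mol and the methoxymethyl member's at 30.9 kcal/mol at M06-2X/def2-TZVP: the 2-pyridyl member has the lower one, by 1.3 kcal/mol. At ωB97M-V/def2-TZVP one finds a barrier of 29.1 kcal/mol for the 2-pyridyl member and of 30.1 kcal/mol for the methoxymethyl member; with 1.0 kcal/mol between the two, the barriers are too close to call. From M06-2X/def2-TZVP to ωB97M-V/def2-TZVP the 2-pyridyl member's barrier moves by -0.5 kcal/mol and the methoxymethyl member's by -0.8 kcal/mol; the gap, the methoxymethyl member's barrier less the 2-pyridyl member's, goes from +1.3 kcal/mol to +1.0 kcal/mol: a move of 0.3 kcal/mol. Over 143 counted pairs, made of 121 reactions of this class, the same change of level moves a barrier by 1.2 kcal/mol in the median and a pair's gap by 0.2 kcal/mol, sizes without sign; eight of ten gaps move by 0.4 kcal/mol or less; of the 80 pairs whose gap is called at M06-2X/def2-TZVP, the order is kept at ωB97M-V/def2-TZVP by 73, turned round by none and too close to call for 7; this pair is among those counted. Where a further pair of the class comes in, what the gap is at M06-2X/def2-TZVP serves as the estimate at ωB97M-V/def2-TZVP, and 0.4 kcal/mol is what eight of ten keep within; against a gap's 0.2 kcal/mol, a barrier's own median move is 1.2 kcal/mol: twice as much or more; these numbers leave aside how near either level comes to the truth. Here the gap moves by 0.3 kcal/mol and so lies within the 0.4 kcal/mol that eight of ten keep; the pair's order, called at M06-2X/def2-TZVP, comes too close to call at ωB97M-V/def2-TZVP.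

How often such an estimate holds was counted on some computed cases of the class; for further cases it may hold less often.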